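For a synthetic chemist the drawing comes first. The bicyclic starting material, `COC(=O)O[C:2]1=[C:6](C(=O)OC)[C@H:4]2O[C@@H:5]1[CH:3]=[CH:9]2`, carries a methyl ester on C6 and a methyl carbonate, through its oxygen, on C2, and these two carbons share a double bond. C4 is bonded to C6 and C5 is bonded to C2. Each of these two bridgehead carbons carries one hydrogen, and an oxygen bridge joins them. The other double bond, C3-C9, carries just hydrogen, with C3 tied to C5 and C9 tied to C4.

The whole step on one line is `COC(=O)O[C:2]1=[C:6](C(=O)OC)[C@H:4]2O[C@@H:5]1[CH:3]=[CH:9]2>>COC(=O)O[c:2]1[c:6](C(=O)OC)[cH:4]o[cH:5]1.[CH:9]#[CH:3]`. Reading from left to right, C4-C9 and C5-C3 break. C3 and C9 leave with their hydrogens as `C#C`. The five-membered ring that stays behind, `COC(=O)Oc1cocc1C(=O)OC`, still carries the ester and the carbonate. As drawn, from left to right, this step is a retro-Diels-Alder loss of an alkyne from a 7-oxanorbornadiene to a furan.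

Anyone handed one barrier for this step has plain questions. How high is the saddle point on the way to those two fragments? How far does that number differ from one level of theory to the next? What is the balance between the two ends?

The saddle point and the minima on both sides were optimised at B3LYP-D3(BJ)/def2-SVP. Every other level here is a single point on those geometries. What follows is electronic energy at B3LYP-D3(BJ)/def2-SVP in the gas phase wherever nothing else is named, with each barrier counted from the reactant at its lowest located minimum.

The differences come first. Start with the level that keeps the basis set of the optimisation. Going from B3LYP-D3(BJ)/def2-SVP to B3LYP/def2-SVP//B3LYP-D3(BJ)/def2-SVP, in electronic energy in the gas phase, moves the barrier, counted from the reactant at its lowest located minimum, by 0.2 kcal/mol, which counts as about the same. Now take a level with another functional and another basis set. Going from B3LYP-D3(BJ)/def2-SVP to M06-2X/6-311+G(d,p)//B3LYP-D3(BJ)/def2-SVP, in electronic energy in the gas phase, raises the barrier, counted from the reactant at its lowest located minimum, by 1.5 kcal/mol. The remaining level also changes both. Going from B3LYP-D3(BJ)/def2-SVP to PBE0-D3(BJ)/def2-TZVP//B3LYP-D3(BJ)/def2-SVP, in electronic energy in the gas phase, raises the barrier, counted from the reactant at its lowest located minimum, by 4.6 kcal/mol.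

Now the heights themselves, in the same order, beginning with the level of the optimisation. For this saddle point the calculation has a barrier in electronic energy above the reactant at its lowest located minimum at B3LYP-D3(BJ)/def2-SVP in the gas phase that comes to 38.7 kcal/mol. Next stands a barrier in electronic energy above the reactant at its lowest located minimum at B3LYP/def2-SVP//B3LYP-D3(BJ)/def2-SVP in the gas phase that comes to 38.9 kcal/mol. Then comes a barrier in electronic energy above the reactant at its lowest located minimum at M06-2X/6-311+G(d,p)//B3LYP-D3(BJ)/def2-SVP in the gas phase that comes to 40.2 kcal/mol. The last of the four is a barrier in electronic energy above the reactant at its lowest located minimum at PBE0-D3(BJ)/def2-TZVP//B3LYP-D3(BJ)/def2-SVP in the gas phase that comes to 43.3 kcal/mol.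

That leaves the balance between the starting material and the two products, in the same order of levels. The optimisation level returns a reaction energy in electronic energy between the separate, relaxed molecules of the two sides at B3LYP-D3(BJ)/def2-SVP in the gas phase that comes to 18.3 kcal/mol. Next stands a reaction energy in electronic energy between the separate, relaxed molecules of the two sides at B3LYP/def2-SVP//B3LYP-D3(BJ)/def2-SVP in the gas phase that comes to 13.2 kcal/mol. Then comes a reaction energy in electronic energy between the separate, relaxed molecules of the two sides at M06-2X/6-311+G(d,p)//B3LYP-D3(BJ)/def2-SVP in the gas phase that comes to 16.9 kcal/mol. The last of the four is a reaction energy in electronic energy between the separate, relaxed molecules of the two sides at PBE0-D3(BJ)/def2-TZVP//B3LYP-D3(BJ)/def2-SVP in the gas phase that comes to 25.1 kcal/mol.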